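Start with what hangs on the ring. `C[C:4]1=[CH:11][CH:13]=[C:3](c2ccoc2)[CH2:1][CH2:7]1` is a six-membered carbon ring with a methyl group on C4 and a furan ring on C3. Double bonds are drawn between C4 and C11 and between C13 and C3, with a single bond between C11 and C13. The other two ring atoms, C1 and C7, are bonded to each other, and each carries two hydrogens. C1, which carries H1, stands next to C3 with its furan ring. C7, which carries H7, stands next to C4 with its methyl group. The partner, `[CH:2]#[C:12]Cl`, is a two-carbon alkyne: C12 bears the chlorine, and C2 bears the one hydrogen at the other end of the triple bond.

The reaction as drawn is `C[C:4]1=[CH:11][CH:13]=[C:3](c2ccoc2)[CH2:1][CH2:7]1.Cl[C:12]#[CH:2]>>C[c:4]1[cH:11][cH:13][c:3](-c2ccoc2)[cH:1][cH:7]1.Cl[CH:12]=[CH2:2]`.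

As drawn, from left to right, this step is a transfer of two hydrogens from a cyclohexadiene to an alkyne, drawn as one step.

H1 moves from C1 to C2, the alkyne carbon without chlorine, and H7 moves from C7 to C12, the carbon with it. H1-C1 and C7-H7 break; H1-C2 and H7-C12 form. The ring comes out as `Cc1ccc(-c2ccoc2)cc1`, a benzene ring with the methyl group and the furan ring still on it. The alkyne comes out as `[CH2:2]=[CH:12]Cl`, with C2 and C12 joined by a drawn double bond and the chlorine still on C12.

The setting, unless another is named: electronic energy, B3LYP-D3(BJ)/def2-SVP, the gas phase, with a barrier measured from the complex of the two partners. The bond orders are of Wiberg's kind, in the IAO basis.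

The atoms to watch are H1 and H7. At 6% of the stretch of the path in which the bonds change, the electronic energy at B3LYP-D3(BJ)/def2-SVP in the gas phase is 15.3 kcal/mol above the complex of the two partners, with H1-C2 at 1.91 Å (bond order 0.06), H7-C12 at 1.92 Å (0.05), H1-C1 at 1.10 Å (0.88), C7-H7 at 1.11 Å (0.88).

Where does the transition state lie? The transition state lies at 45% of the stretch of the path in which the bonds change.

How high is the barrier to reach it? The calculation gives a 26.2 kcal/mol barrier in electronic energy above the complex of the two partners at B3LYP-D3(BJ)/def2-SVP in the gas phase. Beside it stands a 35.7 kcal/mol barrier in electronic energy above the complex of the two partners at ωB97M-V/def2-TZVP//B3LYP-D3(BJ)/def2-SVP in the gas phase.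

How far have the four bonds come at that point? Early or late is judged here by the bond orders: on average the four forming and breaking bonds have come 32% of their way at the transition state (early under 40%, late over 60%), which makes it early; the place on the way, in per cent of the stretch, is a second measure.

Do the two new bonds to H7 and H1 change together or one after the other? Along the path H7-C12 and H1-C2 change together.

And the two bonds that break, H1-C1 and C7-H7? Along the path C7-H7 and H1-C1 change together.

The path has a single stage.

Now turn to C2 and C12, the two alkyne carbons. At 75% of the stretch of the path in which the bonds change, the electronic energy at B3LYP-D3(BJ)/def2-SVP in the gas phase is 13.0 kcal/mol below the complex of the two partners, with H1-C2 at 1.10 Å (bond order 0.83), H7-C12 at 1.09 Å (0.82), H1-C1 at 1.73 Å (0.09), C7-H7 at 1.65 Å (0.11).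

The point at 75% of that stretch is not the path's end: its energy stands 45.6 kcal/mol above the minimum at the product end of the path. The calculation finds a reaction energy that comes to -58.6 kcal/mol in electronic energy between the minima at the two ends of the path at B3LYP-D3(BJ)/def2-SVP in the gas phase.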